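Take the drawn structures and look at the groups on the reacting atoms: `COCc1ccc([C:8]#[N+:4][S-:3])cc1.C[CH:1]=[CH2:6]>>COCc1ccc([C:8]2=[N:4][S:3][C@H:1](C)[CH2:6]2)cc1`. Partner A is `COCc1ccc([C:8]#[N+:4][S-:3])cc1`, which bears S3, N4 and C8, and partner B is `[CH2:6]=[CH:1]C`, which bears C1 and C6. In partner A, C8 carries a benzene ring, and that ring bears a methoxymethyl group on the carbon opposite C8. N4 sits between C8 and S3. In partner B, C1 carries a methyl group and C6 is a methylene end. As drawn, from left to right, this step is a 1,3-dipolar cycloaddition of a nitrile sulfide to an alkene.

What has to change? The new bonds are C8-C6 and S3-C1. In the drawing, C6-C1 drops to a single bond, and C8-N4 is a triple bond on the left and a double bond on the right. The product is drawn with a five-membered ring. The methyl group ends up on the ring carbon next to S3.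

What should happen, from these structures alone? The forecaster reasoned that the occupied pi orbital of partner B was largest on C6. It reasoned that the vacant orbital of partner A was largest on C8. The forecaster concluded that C8-C6 should be further developed than S3-C1 at the transition state. The forecaster reasoned that the forming sulfur-carbon bond should sit at the greater distance because its final length would be greater. The forecaster thought that partner A would bend easily at nitrogen and would have a small frontier gap. The forecaster inferred its barrier from that distortion cost.

Now go to the saddle point. The optimised structure has C8-C6 at 2.25 Å and S3-C1 at 2.80 Å at the transition state. The forecast of 2.20 Å for C8-C6 came out 0.05 Å too short, which counts as a hit. On the sulfur side, the forecast of 2.55 Å for S3-C1 came out 0.25 Å too short. Go on to the closed ring and you reach a C8-C6 distance of 1.52 Å at the product end of the path and an S3-C1 distance of 1.86 Å.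

To follow the new bonds you need a measure: bond orders are Wiberg bond orders in the IAO basis and charges are IAO charges, at B3LYP-D3(BJ)/def2-SVP. How far has each one come? C8-C6 has made 29% of its change in bond order at the transition state, and S3-C1 has made 24% of its change in bond order. The blind forecast that C8-C6 would be further along than S3-C1 at the transition state stays open: the calculation does not settle it. Where does that put the saddle point on the path? On average the two forming bonds stand at 26% of their change in bond order at the transition state, and the saddle point is early. The path has a single stage.

Does charge pass from one partner to the other? The saddle point carries a net charge of -0.01 e on partner A at the transition state and a net charge of 0.01 e on partner B at the transition state.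

How high is the climb? What follows is electronic energy with zero-point energy at ωB97X-D/def2-TZVP on geometries from B3LYP-D3(BJ)/def2-SVP in the gas phase wherever nothing else is named, with each barrier counted from the separated molecules. On the geometries optimised at B3LYP-D3(BJ)/def2-SVP, the saddle point's and those of the minima on both sides, the barrier in electronic energy with zero-point energy above the separated molecules in the gas phase comes to 6.1 kcal/mol at B3LYP-D3(BJ)/def2-SVP, 6.3 kcal/mol at B3LYP-D3(BJ)/6-31G(d), 10.8 kcal/mol at ωB97M-V/def2-TZVP, 11.6 kcal/mol at ωB97X-D/6-311+G(d,p) and 12.3 kcal/mol at ωB97X-D/def2-TZVP. The blind forecast of 11.0 kcal/mol for the barrier in electronic energy with zero-point energy above the separated molecules at ωB97X-D/def2-TZVP//B3LYP-D3(BJ)/def2-SVP in the gas phase came out 1.3 kcal/mol too low, which counts as a hit.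

What does it cost to bend each partner into shape, and what comes back from their contact? The 14.5 kcal/mol of electronic energy to distort partner A, the 4.7 kcal/mol of electronic energy to distort partner B and the electronic interaction energy of -14.1 kcal/mol between them add up to the barrier of 5.1 kcal/mol in electronic energy above the separated molecules at B3LYP-D3(BJ)/def2-SVP in the gas phase.

Where does the step end? The calculation closes it with a reaction energy in electronic energy with zero-point energy between the separate, relaxed molecules of the two sides at ωB97X-D/def2-TZVP//B3LYP-D3(BJ)/def2-SVP in the gas phase that comes to -45.0 kcal/mol.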